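The case under discussion is the step `C[Si](C)(C)C[C:2](/[CH:5]=[N:6]/C)=[N+:9]=[N-:4]>>C[Si](C)(C)C[c:2]1[cH:5][n:6](C)[n:4][n:9]1`. The step drawn here, read from left to right, is a ring closure of an alpha-diazoimine to a 1,2,3-triazole. One bond has to be made and none has to be broken: N6-N4 forms, joining the terminal nitrogen of the diazo group to the imine nitrogen. The molecule on the left is an open chain. Its diazo group stands on C2, with N9 as the nitrogen bonded to that carbon and N4 as the terminal nitrogen; N9 carries a formal positive charge and N4 a formal negative charge. C2 also carries a trimethylsilylmethyl group and is bonded to C5, the imine carbon, which bears one hydrogen. The imine nitrogen N6 bears a methyl group. The molecule on the right is a neutral triazole. Its ring has five members, three nitrogen atoms in a row and two carbon atoms. In that ring, N4 stands between N6 and N9, with N6 bonded to C5 and N9 bonded to C2. N6-C5 drops to a single bond in the drawing of the product. C5-C2 rises to a double bond, and C2-N9 drops to a single bond. The formal charges on N9 and N4 are absent from the product as drawn. By reaction energy is meant the difference between the reactant and the product, each at its lowest located minimum; the energies are electronic, in the gas phase; one set of geometries, optimised at B3LYP-D3(BJ)/def2-SVP, serves both levels. The reaction energy of this step is -22.8 kcal/mol at B3LYP-D3(BJ)/def2-SVP, -20.6 kcal/mol at B3LYP-D3(BJ)/def2-TZVP: the reaction energy shifts by +2.2 kcal/mol. In this class, with 92 steps counted, the shift has its median at +2.3 kcal/mol; +1.9 kcal/mol to +2.8 kcal/mol holds eight of ten; among those counted, this step lies inside that span. With a further step of this class in hand, the class's rule gives that step's reaction energy at B3LYP-D3(BJ)/def2-TZVP as the one at B3LYP-D3(BJ)/def2-SVP plus 2.3 kcal/mol, usually to within 0.5 kcal/mol, that span's farthest reach from its median; the margin is on the shift between the two levels alone, not on how accurate either level is. This step by the rule: -22.8 kcal/mol plus 2.3 kcal/mol comes to -20.5 kcal/mol; at B3LYP-D3(BJ)/def2-TZVP the calculation gives -20.6 kcal/mol; the difference, 0.1 kcal/mol, is inside the margin.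

How often such an estimate holds was counted on some computed cases of the class; for further cases it may hold less often.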